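`CO[CH:3]=[C:2]=O.C1C[CH:5]=[CH:4]O1`

A methoxy group on C3 and the ring oxygen on C4 are the groups that the drawing places at the reacting atoms of `CO[CH:3]=[C:2]=O.C1C[CH:5]=[CH:4]O1>>CO[C@@H:3]1[C:2](=O)[C@@H:4]2OCC[C@H:5]12`. As drawn, from left to right, this step is a [2+2] cycloaddition of a ketene with an alkene to a cyclobutanone. The left-hand molecule is a ketene: C2 is bonded to its oxygen by a double bond and to C3 by another, and C3 carries one hydrogen besides the methoxy group. The partner is a cyclic enol ether, a five-membered ring of one oxygen and four carbons, with C4 and C5 as the ends of its double bond. C4 has the ring oxygen and one hydrogen; C5 has one hydrogen and a ring methylene. Two bonds form: C3-C5 joins the methoxy-bearing carbon to the methylene-bearing alkene carbon, and C2-C4 joins the central carbon of the ketene to the oxygen-bearing alkene carbon. C3-C2 drops to a single bond, and C4-C5 drops to a single bond. The four-membered ring of the product is made up of C2, C3, C5 and C4, and it shares C4-C5 with the five-membered ring. C3, C4 and C5 are stereocentres in the product as drawn, each with one hydrogen. The geometries are those optimised in the gas phase, and a solvent model enters by single-point energies on them; every barrier here is an electronic energy at B3LYP-D3(BJ)/def2-SVP; each barrier stands above the separated molecules. For this step the calculation gives a barrier of 9.8 kcal/mol in the gas phase and of 4.0 kcal/mol in a conductor-like polarizable continuum model of acetonitrile: the change of medium shifts the barrier by -5.8 kcal/mol. Across the 72 steps counted in this class, the median of the shifts is -3.5 kcal/mol, and -5.8 kcal/mol to -1.8 kcal/mol is the span of eight in ten; this step belongs to those counted and lies at the lower edge of that span. With a further step of the class in view, the barrier in the gas phase less 3.5 kcal/mol serves as the estimate of the one in the conductor-like model of acetonitrile, the margin being 2.3 kcal/mol, the farthest that the span runs from its median; no error of a continuum model is in that margin, only the spread of the shift; more than half of the median shift is margin here (2.3 kcal/mol of 3.5 kcal/mol): the direction carries to a further step, the size much less so. This step's barrier by the rule is 9.8 kcal/mol less 3.5 kcal/mol, which is 6.3 kcal/mol, and the calculation in the conductor-like model of acetonitrile has 4.0 kcal/mol, so that 2.3 kcal/mol lies between the two, inside the margin; without the 3.5 kcal/mol of the rule the gap is 5.8 kcal/mol.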